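The bonds to be made and broken can be read from the labels of `C[C@@H:9]1[N:4]=[N:7][CH2:2][CH:8]=[C:3]1C1CC1>>C/[CH:9]=[C:3](\C1CC1)[CH:8]=[CH2:2].[N:4]#[N:7]`. The step drawn here, read from left to right, is a retro-Diels-Alder loss of dinitrogen from a 3,6-dihydropyridazine to a diene.

Which bonds break? Two do: C9-N4 and C2-N7. Each joins a ring carbon to a ring nitrogen. N4 is attached to C9, and N7 is attached to C2. With both of these bonds gone, N4 and N7 leave the ring as dinitrogen.

Which bonds are made? No pair of atoms becomes newly bonded here. Every bond that gains order already stands in the reactant. C9-C3 rises to a double bond. C8-C2 rises to a double bond. N7-N4 rises to a triple bond. C3-C8 drops to a single bond, and it is the only bond on the carbon skeleton that loses order.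

What is the reactant? The reactant `C[C@@H:9]1[N:4]=[N:7][CH2:2][CH:8]=[C:3]1C1CC1` is a six-membered ring of four carbons and two nitrogens. Going round the ring, the atoms run C9, N4, N7, C2, C8, C3, and C3 closes back onto C9. The ring has two double bonds, N7-N4 and C3-C8.

What comes out? The diene `[CH2:2]=[CH:8]/[C:3](=[CH:9]/C)C1CC1` is an open chain in which C9, C3, C8 and C2 stand in a row, with double bonds at C9-C3 and C8-C2. The second product is dinitrogen, `N#N`. The six-membered ring is gone, while the three-membered ring of the cyclopropyl group is drawn the same on both sides.

What sits on the atoms that react? C9 carries a methyl group and one hydrogen, and it is drawn as a stereocentre. C2 is a plain methylene, with two hydrogens and no other group, and it ends as the methylene end of the diene. C3 carries the cyclopropyl group and stands directly next to C9. C8 carries one hydrogen. N4 and N7 carry no group at all. So the two carbons that lose nitrogen differ as drawn: C9 bears a methyl group and C2 bears none. In the diene the cyclopropyl group sits on an inner carbon, beside the end that holds the methyl group.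

Energies are electronic, at B3LYP-D3(BJ)/def2-SVP in the gas phase, counted from the minimum at the reactant end of the path; how far a bond has come means the share made of its change in Wiberg bond order between the path's two ends. 9.6 kcal/mol up to the saddle point, -29.2 kcal/mol from end to end of the path. The saddle point in numbers: C9-N4 1.85 Å (bond order 0.57) and C2-N7 1.82 Å (bond order 0.59). On the mean the two breaking bonds have come 39% of their way at the saddle point; the 274 steps of its class computed alike show a median of 38%, eight of ten between 35% and 41%: this step lies inside that span. Cut in two at their median reaction energy, -31.5 kcal/mol, these steps part so: the more downhill half has its saddle points at a median of 38%, the other half at 39%: in this class the two halves do not part clearly; this step is of the less downhill half. Three classes computed alike, in the order of their median reaction energies, each with that median and with the median of how far the bonds have come at its saddle points: this step's class, 274 steps: -31.5 kcal/mol, 38%; a 6 pi electrocyclic ring closure, 174 steps: -22.7 kcal/mol, 40%; a 1,3-dipolar cycloaddition of nitrous oxide to an alkene, 71 steps: +0.9 kcal/mol, 42%. At the more reliable ωB97M-V/def2-TZVP the median reaction energy for the 1,3-dipolar cycloaddition of nitrous oxide to an alkene would be about -5 kcal/mol in place of +0.9 kcal/mol, so over half of the steps counted for it are downhill, not uphill.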